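In `C[C:4]([O:6][C@@H:8](C1OCCO1)[CH:7]=[CH2:5])=[CH2:1]>>C[C:4](=[O:6])[CH2:1][CH2:5]/[CH:7]=[CH:8]/C1OCCO1` one bond has to be made, C1-C5, and one has to be broken, O6-C8. The labels on the left-hand structure show how these two bonds are related. C4 carries a methyl group, is double-bonded to the methylene end C1 and is single-bonded to O6. O6 is joined to C8, which carries a hydrogen, a dioxolane ring and a vinyl group made up of C7 and its methylene end C5. The reactant is thus an allyl vinyl ether. Six atoms stand in a row, C1, C4, O6, C8, C7 and C5, and the two ends of that row are the atoms of the new bond. The bond to be broken lies in the middle of the same row. The four remaining links of the row change as well. C4-O6 rises to a double bond, and so does C8-C7, while C1-C4 and C7-C5 each drop to a single bond. The right-hand structure shows the result. C4 is now a ketone carbon bearing the methyl group, C1 and C5 are joined in a chain of two methylene groups, and C7 and C8 share a double bond drawn trans. C8 is a stereocentre in the reactant and a carbon of that double bond in the product. The dioxolane ring, five atoms with two oxygens, stays on C8 with each of its bonds as drawn. The reacting atoms form a ring of six atoms at the saddle point, and its shape is a boat.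

Each number in a solvent rests on single points at the gas-phase geometries, in electronic energy at B3LYP-D3(BJ)/def2-SVP, and is set against the gas phase; the barrier is counted from the minimum at the reactant end of the path; up to 0.5 kcal/mol counts as about the same. For this rearrangement the calculation gives a barrier of 27.2 kcal/mol in the gas phase. The conductor-like model lowers the barrier by 0.5 kcal/mol in acetonitrile and lowers it by 0.3 kcal/mol in toluene: both count as about the same as in the gas phase. SMD lowers the barrier by 0.4 kcal/mol in acetonitrile and lowers it by 0.5 kcal/mol in toluene: both count as about the same as in the gas phase. The conductor-like model and SMD lie within 0.5 kcal/mol of each other in the barrier, for each solvent. The charges are IAO charges. As drawn, the labelled atoms are the six atoms of the row, from the methylene end C1 through C4, O6, C8 and C7 to the methylene end C5, and at them C1-C5 forms, O6-C8 breaks, C4-O6 and C8-C7 each rise to a double bond, and C1-C4 and C7-C5 each drop to a single bond. The labelled atoms bear about as much charge, whatever its sign, at the transition state as at the reactant end of the path. Take 100 steps computed alike whose labelled atoms bear about as much charge, signs aside, at the transition state: acetonitrile in the conductor-like model lowers the barrier in 51 of them, leaves it about the same in 33 and raises it in 16; this step is among the 33 with about the same barrier; in SMD acetonitrile leaves this step's barrier about the same.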